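On the board we have `COC[NH2+:9][BH3-:4].Fc1cccc([CH:1]=[O:6])c1>>COC[NH:9][BH2:4].Fc1cccc([CH2:1][OH:6])c1`. H4 leaves B4 for C1 and H9 leaves N9 for O6: H4-C1 and H9-O6 form, B4-H4 and H9-N9 break. For the second member we write `[O:6]=[CH:1]c1ccccc1Cl` in place of `[O:6]=[CH:1]c1cccc(F)c1`. The ring on C1 is what we vary, and C1 is an atom that takes on a bond. In the 3-fluorophenyl member the fluorine sits meta to the ring carbon bearing C1. In the 2-chlorophenyl member the chlorine sits ortho to it, right next door.

The forecaster reasoned that both halogens should make C1 easier to attack. It thought the meta fluorine would act through its inductive pull alone and leave the geometry around C1 untouched. The forecaster argued that the ortho chlorine would pull at least as strongly on C1. It expected that chlorine to get in the way of the approaching boron fragment, and its lone pairs should repel O6. The forecaster judged that this penalty would outweigh the extra pull. It expected the 3-fluorophenyl member to have the lower barrier, and it guessed a size for the gap.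

Here the level is ωB97M-V/def2-TZVP//B3LYP-D3(BJ)/def2-SVP in the gas phase, energies are told in electronic energy and a barrier is measured from the separated molecules, save where something else is named. The blind forecast that the 3-fluorophenyl member would have the lower barrier does not hold: the barrier in electronic energy above the separated molecules at ωB97M-V/def2-TZVP//B3LYP-D3(BJ)/def2-SVP in the gas phase for the 3-fluorophenyl member, 5.9 kcal/mol, is higher than that for the 2-chlorophenyl member, 4.0 kcal/mol. As for the size, the blind forecast of 1.2 kcal/mol for the gap by which the 3-fluorophenyl member would lie below the other, both barriers taken in electronic energy above the separated molecules at ωB97M-V/def2-TZVP//B3LYP-D3(BJ)/def2-SVP in the gas phase, came out 3.1 kcal/mol too large. Set side by side, the barrier in electronic energy above the separated molecules at ωB97M-V/def2-TZVP//B3LYP-D3(BJ)/def2-SVP in the gas phase of the 2-chlorophenyl member lies 1.9 kcal/mol below that of the 3-fluorophenyl member.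

What do the two transition states look like? By bond order is meant the Wiberg bond order in the IAO basis, by charge the IAO charge, at B3LYP-D3(BJ)/def2-SVP. The transition state is early in both members. The ring sits on C1. The bond we ask about next is H4-C1. H4-C1 is further along than H9-O6 at the transition state of the 3-fluorophenyl member, and H4-C1 is further along than H9-O6 at the transition state of the 2-chlorophenyl member. Its partner at the hydride end is B4-H4: at the transition state of the 3-fluorophenyl member, B4-H4 and H4-C1 are about equally far along, and at the transition state of the 2-chlorophenyl member, B4-H4 and H4-C1 are about equally far along. On the proton side we take H9-O6 with H9-N9. At the transition state of the 3-fluorophenyl member, H9-O6 and H9-N9 are about equally far along, and H9-O6 and H9-N9 are about equally far along at the transition state of the 2-chlorophenyl member. Across the reacting atoms, the two members are about the same in the mean share of their change in bond order that the four forming and breaking bonds have made, the charge on H9, the charge on N9, the charge on B4, the charge on H4, the charge on C1, the charge on O6 and the synchronicity, all at the transition state.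

Then the products: the reaction energy in electronic energy between the separate, relaxed molecules of the two sides at ωB97M-V/def2-TZVP//B3LYP-D3(BJ)/def2-SVP in the gas phase for the 3-fluorophenyl member, -20.5 kcal/mol, is higher than that for the 2-chlorophenyl member, -22.1 kcal/mol. Back on the barriers, the barrier in electronic energy above the separated molecules at B3LYP-D3(BJ)/def2-SVP in the gas phase for the 2-chlorophenyl member, -2.0 kcal/mol, is lower than that for the 3-fluorophenyl member, -0.3 kcal/mol.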